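`CS/[CH:6]=[CH:5]/[CH:3]=[CH2:7].c1coc(C[CH:1]=[O:8])c1`

Both reactions share the diene `C=C/C=C/SC` and an aldehyde carbon, C1, with its oxygen O8. Both also have a methylene carbon on C1, and that methylene carries the group I am varying. The step as drawn for the 2-furyl member is `CS/[CH:6]=[CH:5]/[CH:3]=[CH2:7].c1coc(C[CH:1]=[O:8])c1>>CS[C@@H:6]1[CH:5]=[CH:3][CH2:7][O:8][C@@H:1]1Cc1ccco1`. Two bonds form: C6-C1, from the diene end carrying the sulfur, and C7-O8, from the methylene end of the diene. Meanwhile C6-C5 drops to a single bond, C3-C7 drops to a single bond, C1-O8 drops to a single bond, and C5-C3 gains double-bond character. The product `CS[C@@H:6]1[CH:5]=[CH:3][CH2:7][O:8][C@@H:1]1Cc1ccco1` has a six-membered ring holding O8.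

Now the one change. One aldehyde is `[O:8]=[CH:1]Cc1ccco1`, with the 2-furyl group; the other is `COC(=O)OC[CH:1]=[O:8]`, with the methoxycarbonyloxy group. Neither group stands on a reacting atom: each sits on the methylene, and the methylene sits next to C1.

Questions for later me. What does the swap do to the barrier? How far has each new bond come at the transition state? Does the charge on C1 differ between the members? Where does the step end?

Before any energy: unless something else is named, barriers are counted from the separated molecules and given in electronic energy, in the gas phase, at ωB97M-V/def2-TZVP//B3LYP-D3(BJ)/def2-SVP. For this pair, going from the 2-furyl member to the methoxycarbonyloxy member lowers the barrier in electronic energy above the separated molecules at ωB97M-V/def2-TZVP//B3LYP-D3(BJ)/def2-SVP in the gas phase by 2.6 kcal/mol, from 25.3 kcal/mol to 22.7 kcal/mol.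

On to the transition states. In each member the reacting atoms form a ring of six atoms, endo. For the bond and charge talk, bond orders are Wiberg bond orders in the IAO basis and charges are IAO charges, at B3LYP-D3(BJ)/def2-SVP.

C1 is the reacting atom next to the methylene, so C6-C1 is the bond to ask about now. How does it stand beside C7-O8? At the transition state of the methoxycarbonyloxy member, C6-C1 and C7-O8 are about equally far along. Setting the members side by side, the two members are about the same in the mean share of their change in bond order that the two forming bonds have made, the charge on C6, the charge on C7, the charge on O8 and the synchronicity, all at the transition state.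

What about C1 itself? The calculation has 0.16 e on C1 at the transition state of the 2-furyl member, next to 0.14 e on C1 at the transition state of the methoxycarbonyloxy member.

Where do these saddle points sit on the path? The transition state is central in both members.

And the far end of the step? The reaction energy in electronic energy between the separate, relaxed molecules of the two sides at ωB97M-V/def2-TZVP//B3LYP-D3(BJ)/def2-SVP in the gas phase for the 2-furyl member, -28.6 kcal/mol, and that for the methoxycarbonyloxy member, -28.5 kcal/mol, are about the same.

One last look at the barriers, this time at the level of the geometries: the barrier in electronic energy above the separated molecules at B3LYP-D3(BJ)/def2-SVP in the gas phase for the 2-furyl member, 19.9 kcal/mol, is higher than that for the methoxycarbonyloxy member, 16.2 kcal/mol.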